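`N#CC/[CH:6]=[S+:2]/[O-:8].C[C:9]#[C:4]c1ccoc1>>C[C:9]1=[C:4](c2ccoc2)[C@@H:6](CC#N)[S:2][O:8]1`

`C/[CH:6]=[S+:2]/[O-:8].C[C:9]#[C:4]c1ccoc1>>C[C@@H:6]1[S:2][O:8][C:9](C)=[C:4]1c1ccoc1`

The two reactions shown share their class: either one, taken from left to right as drawn, is a 1,3-dipolar cycloaddition of a sulfine (a thiocarbonyl oxide) to an alkyne.

Both the cyanomethyl member and the methyl member have the same alkyne on the left-hand side, with a methyl group on C9 and a furan ring on C4. Its partner in each is a sulfine, in which C6 is double-bonded to S2, S2 carries a formal positive charge and O8, bonded to S2, a formal negative one. On the right-hand side of each stands one neutral molecule, whose five-membered ring contains C6, S2, O8, C9 and C4. Two bonds form in both reactions: C6-C4 and O8-C9. C6-S2 drops to a single bond, and C4-C9, triple on the left, is double on the right. The formal charges on S2 and O8 are gone. The one group that is changed is the substituent on C6, an atom whose bonds change: cyanomethyl in the cyanomethyl member, methyl in the methyl member. It stands on C6 on both sides, and on the right-hand side C6 is the ring carbon between S2 and C4. In the cyanomethyl member a methylene carbon is bonded to C6, and the cyano group stands on that methylene, one atom removed from C6.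

For both members the reaction energy is taken between the separate, relaxed molecules of the two sides, right-hand side less left-hand side; the four numbers rest on the structures optimised at B3LYP-D3(BJ)/def2-SVP; neither the kind of energy nor the medium changes: each number is an electronic reaction energy in the gas phase; reaction energies are ranked with their signs, the more negative being the lower, and not ranked at 1.0 kcal/mol or less apart.

The cyanomethyl member's reaction energy at B3LYP-D3(BJ)/def2-SVP amounts to -67.0 kcal/mol, the methyl member's to -62.6 kcal/mol; the two differ by 4.4 kcal/mol, with the cyanomethyl member the lower.

At ωB97M-V/def2-TZVP the reaction energy of the cyanomethyl member is -55.7 kcal/mol and that of the methyl member -51.4 kcal/mol; the cyanomethyl member's reaction energy is the lower of the two, by 4.3 kcal/mol.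

On paper, the methyl member's reaction forwards and the cyanomethyl member's backwards add up to an exchange, whose energy is the methyl member's reaction energy less the cyanomethyl member's.

The step from B3LYP-D3(BJ)/def2-SVP to ωB97M-V/def2-TZVP changes the reaction energy of the cyanomethyl member by +11.3 kcal/mol and that of the methyl member by +11.2 kcal/mol; the difference reads +4.4 kcal/mol at B3LYP-D3(BJ)/def2-SVP and +4.3 kcal/mol at ωB97M-V/def2-TZVP and so changes by 0.1 kcal/mol.

In this class, where 566 pairs of 461 reactions are counted, 0.6 kcal/mol is the median size of a difference's change, 11.6 kcal/mol that of a reaction energy's shift; in eight pairs out of ten the change is 1.8 kcal/mol or less; a lower member can be named at B3LYP-D3(BJ)/def2-SVP in 435 pairs: at ωB97M-V/def2-TZVP the same member is lower in 374, the other in none, and the call is too close in 61; that count includes this pair.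

For one more pair from the class, take the difference as it stands at B3LYP-D3(BJ)/def2-SVP and use that value at ωB97M-V/def2-TZVP: eight pairs out of ten stay within 1.8 kcal/mol; of the 435 ranked pairs the ranking survives in 374; one reaction energy alone shifts by 11.6 kcal/mol in the median, at least double the 0.6 kcal/mol of a difference; the counts compare one setting with the other and give no verdict on either level.

This pair's own difference changes by 0.1 kcal/mol between the two settings, within the rule's 1.8 kcal/mol; and the cyanomethyl member keeps the lower reaction energy from B3LYP-D3(BJ)/def2-SVP to ωB97M-V/def2-TZVP.

How often such an estimate holds was counted on some computed cases of the class; for further cases it may hold less often.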